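How high is the barrier of this step? Turn first to the drawing: `[Pd+:6]<-1<-2(<-[P:4](c3ccccc3[P:3]2(C)C)(C)C)(<-[CH2:5]=[CH:1]1C#N)[c:2]1c(ccc(NC(c2ncccc2)=O)c1)N1C(CCC1=O)=O>>[Pd+:6]<-1<-2(<-[P:3](C)(c3c([P:4]1(C)C)cccc3)C)[C@H:1]([CH2:5][c:2]12cc(NC(=O)c2ncccc2)ccc1N1C(=O)CCC1=O)C#N`. The change drawn is an insertion of an alkene into a bond between cationic palladium and an aryl carbon. An arrow in the drawing shows a ligand atom that lends electrons to the metal, and neighbouring carbons with arrows are held side-on as one unit. Structures and energies come from OrbMol v2, a neural network potential. At the start Pd6 bears bis(dimethylphosphino)benzene. Beside this chelate sit the aryl carbon C2 and the alkene C1-C5, with a nitrile group on C1 and C5 as the terminal methylene. The aryl ring carries a succinimide through nitrogen on the carbon next to C2, and an amide leading to a pyridine ring further round. The whole is a cation with one charge, taken without a counterion. As drawn, C2-C5 forms, Pd6-C5 breaks, C1-C5 drops from a double to a single bond, Pd6-C1 goes from an arrow to a single bond and Pd6-C2 loosens. On Pd6, C2 lies opposite P3 at the start and C1 opposite P4 at the end; rearranged forms were left out. The alkene starts near the plane of the other ligands, so no turn from an upright form is in the barrier. At the end C2 still fills a site on Pd6, and the drawing gives this looser hold as an arrow.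

The forecaster had the drawing, the kind of step, the method and a note on the starting form, but no number. The forecaster took the chelating diphosphine for a rigid frame whose strong donors left the metal fairly electron-rich but still cationic. It judged the aryl already primed to migrate, with P3 opposite C2 and little alkene rotation needed ahead of the saddle point. It read the aryl landing on C5 and the metal on C1 as the favourable sense, with an unhindered, electrophilic terminal carbon and a new metal-carbon bond stabilised by the cyano group. The imide, it reasoned, added some crowding but twisted the ring, helping its pi face reach the metal, and this pointed to a moderate barrier. It judged that the product traded a weak alkene bond and a metal-aryl bond for a carbon-carbon sigma bond and a stabilised alkyl bond, which pointed to a clearly exothermic step. For the saddle point it pictured a fairly early to central structure, with the metal keeping contact with the aryl in a three-centre arrangement.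

The calculation gave this geometry. C2-C5 goes from 2.61 Å through 2.05 Å at the saddle point to 1.52 Å. Pd6-C2 is 2.06 Å in the first minimum and 2.13 Å in the transition structure. Pd6-C5 runs from 2.34 Å in the first minimum to 2.30 Å at the transition state and to 2.75 Å in the second minimum. C1-C5 passes from 1.37 Å in the first minimum to 1.43 Å at the saddle and to 1.54 Å in the second minimum. Pd6-C1 is 2.14 Å in the transition structure and 2.10 Å in the second minimum. Pd6-P3 is 2.35 Å in the first minimum, 2.28 Å in the transition state and 2.23 Å in the second minimum. Pd6-P4 is 2.28 Å in the first minimum, 2.29 Å at the saddle point and 2.34 Å in the second minimum. The guess of 2.02 Å for C2-C5 at the saddle point came out 0.03 Å too short. For Pd6-C2 at the transition state the guess, 2.13 Å, equals what was computed. OrbMol v2 was fitted to ωB97M-V/def2-TZVPD, and a small network trained at this level on like steps corrected the electronic energies. The angle P3-Pd6-P4 is 85° in the first minimum, 85° at the saddle point and 86° in the second minimum. The zero is the starting form, in gas-phase electronic energy, if nothing else is said. The answer to the opening question is a 5.2 kcal/mol barrier in electronic energy. A single initial conformer stands behind the barrier. The same passage costs a barrier that comes to 4.6 kcal/mol in free energy (298 K, one atmosphere, low modes after Grimme). The correction enters the electronic energy only, and the thermal terms are the potential's own. The step ends 22.5 kcal/mol below its start in electronic energy. The free energy of the step at 298 K comes to -22.4 kcal/mol. The profile gives 27.7 kcal/mol in electronic energy for the reverse step. On the barrier in electronic energy the forecaster named 14.0 kcal/mol, which is 8.8 kcal/mol too high. For the end minus the start in electronic energy the forecast stood at -16.0 kcal/mol, 6.5 kcal/mol too high.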